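The question asks which bonds change in the rearrangement `c1ccc(C/[CH:2]=[CH:3]/[O:6][CH2:5][CH:7]=[CH2:8])cc1>>c1ccc(C[C@@H:2]([CH2:8][CH:7]=[CH2:5])[CH:3]=[O:6])cc1` and how high the barrier of this step stands.

On the left, C2 carries a benzyl group and one hydrogen and is doubly bonded to C3. C3 carries one hydrogen and the ether oxygen O6. O6 is joined to C5, a methylene carbon, and C5 is joined to C7, whose double bond runs to the terminal methylene carbon C8. The six atoms C2, C3, O6, C5, C7 and C8 thus form an open chain with a double bond at each end and the carbon-oxygen single bond O6-C5 in its middle. The phenyl ring and the methylene link between it and C2 carry no label and are drawn unchanged on both sides.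

On the right, C2 is a stereocentre bearing the benzyl group, one hydrogen, C3 and C8. C3 is now an aldehyde carbon with O6 as its oxygen. C8 is a methylene carbon joined to C7, and C7 is doubly bonded to C5, which has become the terminal methylene carbon. Each carbon of the chain keeps its hydrogens, and both sides hold the same atoms, so the step is an isomerisation.

Reading the two drawings side by side, C2-C8 forms and O6-C5 breaks. C2-C3 drops to a single bond and C3-O6 rises to a double bond. At the other end of the chain, C7-C8 drops to a single bond and C5-C7 rises to a double bond. The new bond joins the two ends of the chain, and the old bond in its middle is lost. At the saddle point the six reacting atoms form a ring in a chair shape.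

How high is the barrier of this step?

Each number in a solvent rests on single points at the gas-phase geometries, in electronic energy at B3LYP-D3(BJ)/def2-SVP, and is set against the gas phase; the barrier is counted from the minimum at the reactant end of the path; up to 0.5 kcal/mol counts as about the same. The calculation gives a barrier of 25.0 kcal/mol in the gas phase. With the conductor-like model, acetonitrile lowers the barrier by 0.8 kcal/mol; toluene lowers it by 0.4 kcal/mol: the second counts as about the same as in the gas phase. With SMD, acetonitrile lowers the barrier by 0.2 kcal/mol; toluene leaves it unchanged to the tenth of a kcal/mol: both count as about the same as in the gas phase. For acetonitrile SMD leaves the barrier 0.6 kcal/mol above the conductor-like model's, the larger of the two gaps between the models. Charges are IAO charges. The labelled atoms are C2, C3, O6, C5, C7 and C8 of the chain as drawn, and at them C2-C8 forms, O6-C5 breaks, C3-O6 and C5-C7 rise to double bonds, and C2-C3 and C7-C8 drop to single bonds. Signs aside, the labelled atoms bear 0.18 e more charge at the transition state than at the reactant end of the path. Of every 100 steps computed alike whose labelled atoms bear over 0.10 e more charge, signs aside, at the transition state, acetonitrile in the conductor-like model lowers the barrier in 71, leaves it about the same in 20 and raises it in 9: this step is one of the 71 with the lower barrier; in SMD acetonitrile leaves this step's barrier about the same.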